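What sits at the reacting atoms can be read from the reaction as drawn: `C[c:7]1[n:6][n:2][cH:11][n:4][n:3]1.O=[N+]([O-])[CH:8]=[CH2:1]>>C[C@:7]12[N:6]=[N:2][C@H:11]([N:4]=[N:3]1)[CH2:1][C@@H:8]2[N+](=O)[O-]`. As drawn, from left to right, this step is a Diels-Alder reaction of an azine with an alkene.

The azine `C[c:7]1[n:6][n:2][cH:11][n:4][n:3]1` is a tetrazine, a six-membered ring of four nitrogens and two carbons. C7 carries a methyl group and C11 a hydrogen. These two carbons stand at opposite positions of the ring, and each has two ring nitrogens as neighbours: N3 and N6 flank C7, while N2 and N4 flank C11. The nitrogens are bonded in pairs, N6 to N2 and N3 to N4, and carry no substituent. The alkene `O=[N+]([O-])[CH:8]=[CH2:1]` bears a hydrogen and a nitro group on C8; the nitrogen of that group carries a formal positive charge and one of its oxygens a formal negative charge, and each molecule is neutral overall. C1 is a methylene end with two hydrogens.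

The step joins C8 to C7, the carbon with the methyl group, and C1 to C11, the carbon with the hydrogen. Two bonds form, C7-C8 and C11-C1, and none breaks. C8-C1 drops to a single bond. In the ring, C7-N3, C7-N6, N4-C11 and N2-C11 each drop to a single bond, while N3-N4 and N6-N2 each rise to a double bond. What is new in `C[C@:7]12[N:3]=[N:4][C@H:11]([CH2:1][C@@H:8]1[N+](=O)[O-])[N:2]=[N:6]2` is a bicyclic skeleton: C7 and C11 are now bridgeheads, linked by three bridges of two atoms each, two of them nitrogen pairs and the third the C8-C1 pair, with the nitro group on C8.

On geometries from B3LYP-D3(BJ)/def2-SVP throughout: electronic energies in the gas phase, with barriers from the separated molecules. 20.2 kcal/mol at B3LYP/def2-SVP, 10.6 kcal/mol at B3LYP-D3(BJ)/def2-SVP: this step's barrier moves by -9.6 kcal/mol between the two. The 221 steps of its class computed alike show -10.9 kcal/mol in the median for that change, eight of ten between -12.2 kcal/mol and -9.5 kcal/mol: this step lies inside that span. In eight of ten or more of these steps the class's median, added to the barrier at B3LYP/def2-SVP, gave the barrier at B3LYP-D3(BJ)/def2-SVP to within 1.4 kcal/mol: on a next step of the class computed alike allow for that much. Tried on this step: 9.3 kcal/mol expected, 10.6 kcal/mol found at B3LYP-D3(BJ)/def2-SVP: off by 1.3 kcal/mol, inside the allowance.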